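I read the drawing before anything else: `CC[C:9]([CH:2]=[CH2:1])=[CH2:4].c1cc(C[CH:6]=[O:5])co1>>CC[C:9]1=[CH:2][CH2:1][O:5][C@@H:6](Cc2ccoc2)[CH2:4]1`. An ethyl group sits on C9. C9 carries two arms: C2 with the methylene end C1, and the methylene end C4. So the ethyl group stands next to C2 and C4. C6 is an aldehyde carbon, double-bonded to O5. It also carries one hydrogen and a methylene, and that methylene joins it to a furan ring.

Now I pair up the ends. C4-C6 forms. C1-O5 forms. That makes two new bonds. C6-O5 drops to a single bond. C4-C9 drops to a single bond, and so does C2-C1. C9-C2 rises to a double bond. I count the new ring in the drawn product: C9, C2, C1, O5, C6 and C4, six atoms. The transition state is endo, and its reacting atoms form a ring of six atoms.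

The step drawn here, read from left to right, is a hetero-Diels-Alder reaction of a diene with a heterodienophile.

I have a saddle point to put a number on. How high is it? Which number do I mean when I say the barrier? How far does that number move if I keep the structures and change the method? And what happens to it once a solvent model surrounds the molecules?

I fix my terms now: unless the sentence names something else, read every energy as electronic energy at ωB97M-V/def2-TZVP on geometries from B3LYP-D3(BJ)/def2-SVP in the gas phase and every barrier as measured from the separated molecules. The saddle point stands at a barrier of 23.5 kcal/mol at ωB97M-V/def2-TZVP//B3LYP-D3(BJ)/def2-SVP in the gas phase, in electronic energy, above the separated molecules.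

Now I keep the geometries and swap the method. One set of structures, the saddle point and the minima on both sides as optimised at B3LYP-D3(BJ)/def2-SVP, gives a barrier in electronic energy above the separated molecules in the gas phase of 17.7 kcal/mol at B3LYP-D3(BJ)/def2-SVP, 19.9 kcal/mol at M06-2X/6-31G(d), 23.9 kcal/mol at M06-2X/def2-TZVP, 24.3 kcal/mol at ωB97X-D/def2-TZVP and 23.5 kcal/mol at ωB97M-V/def2-TZVP. I take the shifts one at a time. With B3LYP-D3(BJ)/def2-SVP as the reference, M06-2X/6-31G(d)//B3LYP-D3(BJ)/def2-SVP gives a barrier, counted from the separated molecules, that is 2.2 kcal/mol higher, in electronic energy in the gas phase. Then, with B3LYP-D3(BJ)/def2-SVP as the reference, M06-2X/def2-TZVP//B3LYP-D3(BJ)/def2-SVP gives a barrier, counted from the separated molecules, that is 6.2 kcal/mol higher, in electronic energy in the gas phase. Likewise, with B3LYP-D3(BJ)/def2-SVP as the reference, ωB97X-D/def2-TZVP//B3LYP-D3(BJ)/def2-SVP gives a barrier, counted from the separated molecules, that is 6.6 kcal/mol higher, in electronic energy in the gas phase.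

Now the surroundings. I take one solvent under two models, then the other solvent under the same two.

At B3LYP-D3(BJ)/def2-SVP, in electronic energy, a conductor-like polarizable continuum model of acetonitrile in place of the gas phase raises the barrier, counted from the separated molecules, by 1.1 kcal/mol. At B3LYP-D3(BJ)/def2-SVP, in electronic energy, the SMD (solvation model based on density) continuum model of acetonitrile in place of the gas phase raises the barrier, counted from the separated molecules, by 1.2 kcal/mol. At B3LYP-D3(BJ)/def2-SVP, in electronic energy, a conductor-like polarizable continuum model of toluene in place of the gas phase moves the barrier, counted from the separated molecules, by 0.6 kcal/mol: the two values count as about the same. At B3LYP-D3(BJ)/def2-SVP, in electronic energy, the SMD (solvation model based on density) continuum model of toluene in place of the gas phase raises the barrier, counted from the separated molecules, by 1.1 kcal/mol.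

One question remains: where does the step lead? It leads to the ring `CCC1=CCO[C@@H](Cc2ccoc2)C1`. The step shows a -24.1 kcal/mol reaction energy at B3LYP-D3(BJ)/def2-SVP in the gas phase, in electronic energy, between the minima at the two ends of the path. The step has a -26.1 kcal/mol reaction energy at ωB97M-V/def2-TZVP//B3LYP-D3(BJ)/def2-SVP in the gas phase, in electronic energy, between the minima at the two ends of the path.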